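A: The bonds in play in `COC(=O)O[C:5]1=[C:1](OC)[C@@H:6]2CC[C@H:7]1[C:3]2=[O:9]>>COC(=O)O[C:5]1=[CH:7]CC[CH:6]=[C:1]1OC.[C-:3]#[O+:9]` are C6-C3 and C7-C3: both break, and no new bond forms. C1-C5 drops to a single bond, C6-C1 and C5-C7 each rise to a double bond, and C3-O9 rises to a triple bond. C3 leaves with O9 as carbon monoxide. C1 bears the methoxy group and C5 the carbonate group, and both stay on the ring. As drawn, from left to right, this step is a cheletropic loss of carbon monoxide from a cyclic ketone to a diene.

B: So one saddle point joins these two ends. How high is it, and which number do we call the barrier?

A: Take the convention ahead of any value: unless something else is named, an energy here is an electronic energy at ωB97M-V/def2-TZVP on geometries from B3LYP-D3(BJ)/def2-SVP in the gas phase and a barrier is counted from the reactant at its lowest located minimum. The step carries a barrier of 39.2 kcal/mol at ωB97M-V/def2-TZVP//B3LYP-D3(BJ)/def2-SVP in the gas phase, in electronic energy, above the reactant at its lowest located minimum.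

B: Is that the only number this saddle point can carry? What happens with zero-point energy?

A: With zero-point energy the step has a barrier of 36.5 kcal/mol at ωB97M-V/def2-TZVP//B3LYP-D3(BJ)/def2-SVP in the gas phase, in electronic energy with zero-point energy, above the reactant at its lowest located minimum.

B: And in enthalpy?

A: The same saddle point then shows a barrier of 37.0 kcal/mol at ωB97M-V/def2-TZVP//B3LYP-D3(BJ)/def2-SVP in the gas phase, in enthalpy, above the reactant at its lowest located minimum.

B: What is the free energy of activation, exactly?

A: The free energy of activation is the difference in free energy between the saddle point and the reactant, the quantity that enters the rate constant. For this step the calculation finds a barrier of 35.6 kcal/mol at ωB97M-V/def2-TZVP//B3LYP-D3(BJ)/def2-SVP in the gas phase, in free energy (harmonic, 1 atm), above the reactant at its lowest located minimum.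

B: Does the treatment of low modes move it? And the standard state?

A: Treating the low modes differently gives a barrier of 35.8 kcal/mol at ωB97M-V/def2-TZVP//B3LYP-D3(BJ)/def2-SVP in the gas phase, in free energy (low modes after Grimme, 1 atm), above the reactant at its lowest located minimum. The standard state comes next, with a barrier of 35.6 kcal/mol at ωB97M-V/def2-TZVP//B3LYP-D3(BJ)/def2-SVP in the gas phase, in free energy (harmonic, 1 M), above the reactant at its lowest located minimum and a barrier of 35.8 kcal/mol at ωB97M-V/def2-TZVP//B3LYP-D3(BJ)/def2-SVP in the gas phase, in free energy (low modes after Grimme, 1 M), above the reactant at its lowest located minimum.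

B: Now the same geometries at other levels. What does each give?

A: The barrier in electronic energy above the reactant at its lowest located minimum in the gas phase, always with the saddle point and the minima on both sides as optimised at B3LYP-D3(BJ)/def2-SVP, comes to 36.8 kcal/mol at B3LYP-D3(BJ)/def2-SVP, 34.8 kcal/mol at B3LYP/6-31G(d), 34.9 kcal/mol at B3LYP-D3(BJ)/6-31G(d), 32.4 kcal/mol at B3LYP-D3(BJ)/def2-TZVP and 39.2 kcal/mol at ωB97M-V/def2-TZVP.

B: And each shift against the level of the geometries themselves?

A: Take the first comparison: from B3LYP-D3(BJ)/def2-SVP to B3LYP/6-31G(d)//B3LYP-D3(BJ)/def2-SVP the barrier, counted from the reactant at its lowest located minimum, falls by 2.0 kcal/mol; both barriers are in electronic energy in the gas phase. Beside it, from B3LYP-D3(BJ)/def2-SVP to B3LYP-D3(BJ)/6-31G(d)//B3LYP-D3(BJ)/def2-SVP the barrier, counted from the reactant at its lowest located minimum, falls by 1.9 kcal/mol; both barriers are in electronic energy in the gas phase. Then, from B3LYP-D3(BJ)/def2-SVP to B3LYP-D3(BJ)/def2-TZVP//B3LYP-D3(BJ)/def2-SVP the barrier, counted from the reactant at its lowest located minimum, falls by 4.4 kcal/mol; both barriers are in electronic energy in the gas phase.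

B: Where does the step lead?

A: The step has a reaction energy of -0.4 kcal/mol at ωB97M-V/def2-TZVP//B3LYP-D3(BJ)/def2-SVP in the gas phase, in electronic energy, between the minima at the two ends of the path. It also has a reaction energy of 1.5 kcal/mol at B3LYP-D3(BJ)/def2-SVP in the gas phase, in electronic energy, between the minima at the two ends of the path.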